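Notes to self on the ethylene loss from `CC[C@@]1(C#N)CO1`. What the forecaster could see: the drawn structures, the list of bonds that change, the method and the medium. What it could not see: any energy, any length, any bond order from the calculation.

The reaction as drawn is `C1O[C@@:7]1([C:9]#[N:1])[CH2:5][CH3:4]>>[CH2:4]=[CH2:5].C1O[C:7]1=[C:9]=[NH:1]`. The reactant is an oxirane whose ring carbon C7 carries a cyano group and an ethyl group. H4 sits on the methyl end C4 of that ethyl group. In the step, N1-H4 forms, C4-H4 breaks and C5-C7 breaks. C4-C5 rises to a double bond and leaves as ethylene, `[CH2:4]=[CH2:5]`. C7-C9 rises to a double bond as well, C9-N1 drops from a triple to a double bond, and the other product is `[NH:1]=[C:9]=[C:7]1CO1`, where C7 is still in the three-membered ring. The reacting atoms N1, C9, C7, C5, C4 and H4 make a ring of six atoms at the transition state.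

Now the forecast, in short. The forecaster reasoned that the nitrogen of a cyano group would be a poor place to put a hydrogen. It thought that the cumulated nitrogen-carbon-carbon unit of the product should be worth less than the cyano group it replaces. It also expected that making C7 a trigonal carbon inside the small ring would cost extra energy on the product side. On the credit side the forecaster pictured only the release of a stable small molecule. The forecaster concluded that the reaction should cost energy overall, and that the transition state should therefore lie late. For the barrier it expected a value above what ring-shaped rearrangements of this sort usually need. For the geometry it expected C4-H4 to be stretched but still recognisably a bond, and it expected C5-C7 to be stretched beyond a single bond yet short of full separation.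

Then the calculation. On the shape of the path, the path runs in one stage. The starting geometry has C4-H4 measuring 1.10 Å at the reactant end of the path and C5-C7 measuring 1.52 Å. The saddle point shows lengths of 1.13 Å for N1-H4 and 1.65 Å for C4-H4 and 2.30 Å for C5-C7 at the transition state, and for reference the calculation gives N1-H4 measuring 1.03 Å at the product end of the path. The saddle point carries a single imaginary frequency of 504i cm-1. In that mode, of the stretching of the three forming and breaking bonds in the imaginary mode, C4-H4 makes up 65%.

A word on definitions for the next numbers: the charges are IAO charges and the bond orders are of Wiberg's kind, in the IAO basis, at B3LYP-D3(BJ)/def2-SVP. For the two breaking bonds, the bond order of C4-H4 at the transition state, 0.22, is smaller than that of C5-C7, 0.28. The new bond to nitrogen comes with an N1-H4 bond order of 0.65 at the transition state. The nascent ethylene has a C4-C5 bond order of 1.64, and the other fragment has a C7-C9 bond order of 1.48 and a C9-N1 bond order of 2.23. As an overall gauge, on average the three forming and breaking bonds stand at 75% of their change in bond order. For the moving hydrogen the calculation gives 0.14 e on H4 at the reactant end of the path and 0.23 e on H4 at the transition state.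

Energies next, with the convention stated once: barriers are counted from the minimum at the reactant end of the path; unless something else is named they are given in electronic energy, in the gas phase, at ωB97M-V/def2-TZVP//B3LYP-D3(BJ)/def2-SVP. The calculation gives a barrier of 81.7 kcal/mol in electronic energy above the minimum at the reactant end of the path at ωB97M-V/def2-TZVP//B3LYP-D3(BJ)/def2-SVP in the gas phase. For the whole step it gives a reaction energy of 68.3 kcal/mol in electronic energy between the minima at the two ends of the path at ωB97M-V/def2-TZVP//B3LYP-D3(BJ)/def2-SVP in the gas phase.

Verdicts, item by item. On the place of the saddle point along the path: the blind forecast that the transition state would be late holds: this is a late transition state. On the carbon-carbon bond that breaks: the blind forecast of 2.15 Å for C5-C7 at the transition state came out 0.15 Å too short, which counts as a hit. On the bond from carbon to the moving hydrogen: the forecast of 1.40 Å for C4-H4 came out 0.25 Å too short. On the energy: the blind forecast of 57.0 kcal/mol for the barrier in electronic energy above the minimum at the reactant end of the path at ωB97M-V/def2-TZVP//B3LYP-D3(BJ)/def2-SVP in the gas phase came out 24.7 kcal/mol too low.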